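Question: when `[N-]=[N+]=O` adds across the double bond of `C=C(C)[Si](C)(C)C`, which of the two possible ring orientations has the lower computed barrier, and by how much?

In the labelled alkene `C[Si](C)(C)[C:9](C)=[CH2:1]`, the internal carbon C9 bears a methyl group and a trimethylsilyl group, while its partner C1 is a methylene end carrying only two hydrogens. In `[N-:5]=[N+:6]=[O:7]`, N6 stands in the middle with the formal positive charge. The two terminal atoms are N5, with the formal negative charge, and O7. Each terminal atom can bond to either alkene carbon, and this creates the fork.

The substituted carbon at oxygen path is drawn `[N-:5]=[N+:6]=[O:7].C[Si](C)(C)[C:9](C)=[CH2:1]>>C[Si](C)(C)[C@@:9]1(C)[O:7][N:6]=[N:5][CH2:1]1`. Here O7-C9 forms and N5-C1 forms, and the five-membered ring `C[C@@]1([Si](C)(C)C)CN=NO1` closes. The substituted carbon at nitrogen path is drawn `[N-:5]=[N+:6]=[O:7].C[Si](C)(C)[C:9](C)=[CH2:1]>>C[Si](C)(C)[C@@:9]1(C)[N:5]=[N:6][O:7][CH2:1]1`. Here O7-C1 forms and N5-C9 forms, and the five-membered ring is `C[C@@]1([Si](C)(C)C)CON=N1`. On each path the carbon-carbon double bond drops to a single bond, and so does the N6-O7 double bond.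

The forecaster reasoned that the empty orbital of the three-atom molecule sat mainly on N5. The forecaster expected that the two groups on C9 would push the largest coefficient of the filled alkene orbital onto C1. It expected those groups to hold any positive charge at C9. N5 should then reach toward C1, with O7 approaching C9 at a longer distance. The forecaster argued that the reverse pairing would ask C1 to bear positive character, and mistakenly held that nothing would stabilise it, though the silyl group on C9 can do so by the β-silicon effect. The forecaster expected that the path with the substituted carbon at oxygen would win clearly. It also guessed a definite size for the gap between the two barriers.

The barriers come from the calculation, and unless something else is named, barriers are counted from the separated molecules and given in electronic energy, in the gas phase, at ωB97M-V/def2-TZVP//B3LYP-D3(BJ)/def2-SVP. The blind forecast that the substituted carbon at oxygen path would have the lower barrier holds: the barrier in electronic energy above the separated molecules at ωB97M-V/def2-TZVP//B3LYP-D3(BJ)/def2-SVP in the gas phase on the substituted carbon at oxygen path, 26.2 kcal/mol, is lower than that on the substituted carbon at nitrogen path, 27.3 kcal/mol. As for the size of the separation, the blind forecast of 4.0 kcal/mol for the gap by which the substituted carbon at oxygen path would lie below the other, both barriers taken in electronic energy above the separated molecules at ωB97M-V/def2-TZVP//B3LYP-D3(BJ)/def2-SVP in the gas phase, came out 2.9 kcal/mol too large. In the calculation, the substituted carbon at oxygen path is favoured over the substituted carbon at nitrogen path, of the paths computed, and the barrier in electronic energy above the separated molecules at ωB97M-V/def2-TZVP//B3LYP-D3(BJ)/def2-SVP in the gas phase of the substituted carbon at nitrogen path lies 1.1 kcal/mol above that of the substituted carbon at oxygen path.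

The transition states come next, each with the reacting atoms in a ring of five atoms. The bond orders are of Wiberg's kind, in the IAO basis and the charges are IAO charges, at B3LYP-D3(BJ)/def2-SVP. For the two forming bonds, the mean share of their change in bond order that the two forming bonds have made at the transition state of the substituted carbon at oxygen path, 40%, and that at the transition state of the substituted carbon at nitrogen path, 40%, are about the same. Placed along their paths, the transition state of the substituted carbon at oxygen path is early, and the transition state of the substituted carbon at nitrogen path is central. The balance between the forming bonds is a separate question: the synchronicity at the transition state of the substituted carbon at oxygen path, 0.81, is smaller than that at the transition state of the substituted carbon at nitrogen path, 0.93.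

The charges at the saddle points give a further comparison. At the oxygen end, the charge on O7 at the transition state of the substituted carbon at oxygen path, -0.32 e, is more negative than that at the transition state of the substituted carbon at nitrogen path, -0.28 e. The other terminal atom shows a charge of -0.16 e on N5 at the transition state of the substituted carbon at oxygen path, beside a charge of -0.18 e on N5 at the transition state of the substituted carbon at nitrogen path. The alkene carbons carry a charge of -0.18 e on C9 at the transition state of the substituted carbon at oxygen path and a charge of -0.26 e on C1. The other path has a charge of -0.20 e on C1 at the transition state of the substituted carbon at nitrogen path and a charge of -0.23 e on C9.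

The two ring products come next: the reaction energy in electronic energy between the separate, relaxed molecules of the two sides at ωB97M-V/def2-TZVP//B3LYP-D3(BJ)/def2-SVP in the gas phase on the substituted carbon at oxygen path, -12.1 kcal/mol, and that on the substituted carbon at nitrogen path, -12.3 kcal/mol, are about the same. Finally, the geometry calculation supplies its own pair of barriers: the barrier in electronic energy above the separated molecules at B3LYP-D3(BJ)/def2-SVP in the gas phase on the substituted carbon at nitrogen path, 21.6 kcal/mol, is higher than that on the substituted carbon at oxygen path, 19.9 kcal/mol.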